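`COC[NH2+:7][BH3-:5].N#Cc1cccc([CH:4]=[O:3])c1`

Take the amine borane. Nitrogen N7 carries a methoxymethyl group and hydrogen H7, and it is bonded to boron B5, which carries hydrogen H5. Now take the aldehyde. Its carbon C4 is double-bonded to oxygen O3 and attached to a benzene ring, with a cyano group meta to it. Here is the step as drawn: `COC[NH2+:7][BH3-:5].N#Cc1cccc([CH:4]=[O:3])c1>>COC[NH:7][BH2:5].N#Cc1cccc([CH2:4][OH:3])c1`. As drawn, from left to right, this step is a transfer of two hydrogens from an amine borane to a carbonyl group.

Which bonds must change? H7-O3 forms, H5-C4 forms, H7-N7 breaks, B5-H5 breaks, and C4-O3 drops to a single bond.

How high should the barrier be? The forecaster reasoned that both hydrogens would move in one cyclic transition state. It expected charge to build up strongly at neither end. It reasoned that the cyano group would make C4 a somewhat better hydride acceptor. It thought that the oxygen of the methoxymethyl group would make H7-N7 a bit more acidic.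

And the overall energy? The forecaster judged that turning the carbonyl group into an alcohol would be strongly exothermic, and that the loss of two hydrogens from the amine borane would be close to thermoneutral. It reasoned that a new boron-nitrogen pi interaction would favour that loss. It concluded that the step should run clearly downhill.

Now for the calculation. We work in the setting, unless another is named: electronic energy, ωB97M-V/def2-TZVP//B3LYP-D3(BJ)/def2-SVP, the gas phase, with a barrier measured from the separated molecules. What does the climb come to? The calculation finds a barrier of 5.0 kcal/mol in electronic energy above the separated molecules at ωB97M-V/def2-TZVP//B3LYP-D3(BJ)/def2-SVP in the gas phase. As for the height, the blind forecast of 14.0 kcal/mol for the barrier in electronic energy above the separated molecules at ωB97M-V/def2-TZVP//B3LYP-D3(BJ)/def2-SVP in the gas phase came out 9.0 kcal/mol too high.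

Is that the one figure you should quote? Go through the kinds of energy and see. Bring in zero-point energy and you have a barrier of 4.4 kcal/mol in electronic energy with zero-point energy above the separated molecules at ωB97M-V/def2-TZVP//B3LYP-D3(BJ)/def2-SVP in the gas phase.

The enthalpy of activation is the heat taken up at constant pressure in going from the separated molecules to the saddle point, with vibrational and thermal energy included. For enthalpy, the figure is a barrier of 3.6 kcal/mol in enthalpy above the separated molecules at ωB97M-V/def2-TZVP//B3LYP-D3(BJ)/def2-SVP in the gas phase.

Turn to free energy, and the harmonic treatment gives a barrier of 17.1 kcal/mol in free energy (harmonic, 1 atm) above the separated molecules at ωB97M-V/def2-TZVP//B3LYP-D3(BJ)/def2-SVP in the gas phase. Treat the low modes after Grimme and you arrive at a barrier of 18.4 kcal/mol in free energy (low modes after Grimme, 1 atm) above the separated molecules at ωB97M-V/def2-TZVP//B3LYP-D3(BJ)/def2-SVP in the gas phase. Change the standard state, and the harmonic treatment yields a barrier of 15.2 kcal/mol in free energy (harmonic, 1 M) above the separated molecules at ωB97M-V/def2-TZVP//B3LYP-D3(BJ)/def2-SVP in the gas phase. The Grimme treatment in that state yields a barrier of 16.5 kcal/mol in free energy (low modes after Grimme, 1 M) above the separated molecules at ωB97M-V/def2-TZVP//B3LYP-D3(BJ)/def2-SVP in the gas phase.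

Where does the step lead? The path shows a -14.4 kcal/mol reaction energy in electronic energy between the minima at the two ends of the path at B3LYP-D3(BJ)/def2-SVP in the gas phase. The single-point energies give a -16.9 kcal/mol reaction energy in electronic energy between the minima at the two ends of the path at ωB97M-V/def2-TZVP//B3LYP-D3(BJ)/def2-SVP in the gas phase. The relaxed partners show a -21.1 kcal/mol reaction energy in electronic energy between the separate, relaxed molecules of the two sides at ωB97M-V/def2-TZVP//B3LYP-D3(BJ)/def2-SVP in the gas phase. The blind forecast of -27.0 kcal/mol for the reaction energy in electronic energy between the separate, relaxed molecules of the two sides at ωB97M-V/def2-TZVP//B3LYP-D3(BJ)/def2-SVP in the gas phase came out 5.9 kcal/mol too low.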